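`O=[c:7]1[o:8][n:3][c:6](-[c:5]2ccc(C3OCCO3)nc2)[o:2]1`

The ring carbon C6 of `O=[c:7]1[o:8][n:3][c:6](-[c:5]2ccc(C3OCCO3)nc2)[o:2]1` carries a pyridine ring through C5, and the step as drawn is `O=[c:7]1[o:8][n:3][c:6](-[c:5]2ccc(C3OCCO3)nc2)[o:2]1>>O=[C:7]=[O:8].c1c[c:5]([N:3]=[C:6]=[O:2])cnc1C1OCCO1`. The step drawn here, read from left to right, is a loss of carbon dioxide from a dioxazolone to an isocyanate (the Lossen type). The dioxazolone ring has five members, in the sequence C7, O8, N3, C6, O2. C7 bears an exocyclic carbonyl oxygen besides the two ring oxygens O8 and O2. C6 bears N3, O2 and the pyridine carbon C5, and it carries no hydrogen. N3 has O8 and C6 as its two neighbours and carries no substituent. On the pyridine side, C5 has two ring neighbours, both carbons bearing hydrogen, and one of them is bonded to the pyridine nitrogen. The ring carbon para to C5 stands next to that nitrogen and carries a dioxolane ring, a five-membered cyclic acetal, attached through the acetal carbon between its two oxygens. Neither the pyridine nitrogen nor the acetal takes part in any bond that changes. Three bonds break in this step: C5-C6, N3-O8 and C7-O2. One bond forms: C5-N3. The pyridine carbon C5 thus exchanges C6 for N3 as its partner outside the ring. The dioxazolone ring opens and its atoms part into two molecules. C7 leaves with O8 and the exocyclic oxygen as carbon dioxide, and O8-C7 rises to a double bond. In the other product, C6-O2 rises to a double bond, and the pyridine now bears an isocyanate group through N3. On geometries from B3LYP-D3(BJ)/def2-SVP throughout: electronic energies in the gas phase, with barriers from the reactant at its lowest located minimum. The barrier of this step: 42.4 kcal/mol at B3LYP/def2-SVP; 42.1 kcal/mol at B3LYP-D3(BJ)/def2-SVP; the move, -0.3 kcal/mol. In its class, 132 steps computed alike, the same change comes to -0.3 kcal/mol in the median and to between -0.5 kcal/mol and -0.1 kcal/mol in eight of ten: this step lies inside that span. The barrier at B3LYP/def2-SVP with the class's median added came within 0.2 kcal/mol of the barrier at B3LYP-D3(BJ)/def2-SVP in eight of ten or more of these steps: allow for as much on a next step of the class. On this step itself 42.4 kcal/mol with the median added gives 42.1 kcal/mol, 0.0 kcal/mol from the 42.1 kcal/mol at B3LYP-D3(BJ)/def2-SVP: within that allowance.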